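Swap the group on the aldehyde carbon of this ring closure, and what happens to the barrier and to the way the two new bonds form?

The reaction as drawn is `C/[CH:8]=[CH:9]/[CH:2]=[CH2:1].COC(OC)[CH:3]=[O:7]>>COC(OC)[C@@H:3]1[CH2:1][CH:2]=[CH:9][C@@H:8](C)[O:7]1`. Here the diene `C=C/C=C/C` meets the aldehyde `COC([CH:3]=[O:7])OC`, which carries a dimethoxymethyl group on C3. In the second member the same diene meets the aldehyde `[O:7]=[CH:3]c1ccccc1Cl`, and a 2-chlorophenyl group stands on C3 in its place. Nothing else differs.

I start from the bonds as drawn. Two bonds form. C1-C3 joins the methylene end of the diene to the aldehyde carbon, and C8-O7 joins the methyl-bearing end to the aldehyde oxygen. C3-O7 drops to a single bond, C1-C2 and C9-C8 drop to single bonds, and C2-C9 rises to a double bond. Six atoms make up the new ring: C1, C2, C9, C8, O7 and C3.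

The changed group sits right on an atom that gains a bond, and one atom away from O7. That leaves plain questions. How high is the barrier with each group? Does the bond at C3 get further with one group than with the other? Does the bond at the oxygen? How evenly do the two bonds change?

For the energies, energies are given in electronic energy at ωB97M-V/def2-TZVP//B3LYP-D3(BJ)/def2-SVP in the gas phase and a barrier is counted from the separated molecules, unless something else is named. The members are compared by their exo transition states, and the endo ones are left out. Setting the two members side by side in the calculation, going from the 2-chlorophenyl member to the dimethoxymethyl member lowers the barrier in electronic energy above the separated molecules at ωB97M-V/def2-TZVP//B3LYP-D3(BJ)/def2-SVP in the gas phase by 3.0 kcal/mol, from 22.0 kcal/mol to 19.0 kcal/mol.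

Now the transition state of each member. Here, by bond order is meant the Wiberg bond order in the IAO basis, at B3LYP-D3(BJ)/def2-SVP. Begin at C3, where the group sits: the two members are about the same in the mean share of their change in bond order that the two forming bonds have made and the share of its change in bond order that C1-C3 has made, all at the transition state.

Next comes the oxygen end of the aldehyde, and C8-O7. The share of its change in bond order that C8-O7 has made at the transition state of the dimethoxymethyl member, 33%, is smaller than that at the transition state of the 2-chlorophenyl member, 39%.

How evenly do the two new bonds move within each member? In the computed structures, the synchronicity at the transition state of the dimethoxymethyl member, 0.83, is smaller than that at the transition state of the 2-chlorophenyl member, 0.92.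

Then the end of the step, with the ring closed: the reaction energy in electronic energy between the separate, relaxed molecules of the two sides at ωB97M-V/def2-TZVP//B3LYP-D3(BJ)/def2-SVP in the gas phase for the 2-chlorophenyl member, -26.8 kcal/mol, is higher than that for the dimethoxymethyl member, -31.3 kcal/mol.

For a second reading of the two barriers, the barrier in electronic energy above the separated molecules at B3LYP-D3(BJ)/def2-SVP in the gas phase for the dimethoxymethyl member, 12.7 kcal/mol, is lower than that for the 2-chlorophenyl member, 17.1 kcal/mol.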